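`C[C:3](=[S:1])[O:4][c:5]1ccccc1Oc1ccccc1>>C[C:3]([S:1][c:5]1ccccc1Oc1ccccc1)=[O:4]`

`C[Si](C)(C)c1cccc[c:5]1[O:4][C:3](C)=[S:1]>>C[Si](C)(C)c1cccc[c:5]1[S:1][C:3](C)=[O:4]`

The pair shown is made of two reactions of a single class: each time, from left to right as drawn, a 1,3 shift of an aryl group from oxygen to sulfur in O-aryl thiono compounds.

The phenoxy member and the trimethylsilyl member share one reacting unit: a benzene ring whose carbon C5 is bonded to O4, with O4 bonded to C3, a methyl group on C3, and a double bond from C3 to S1. This unit and a ring substituent make up the left-hand side of each reaction, a single molecule of the thiono type. The right-hand side of each is a single molecule with the same atoms, a thioester. In both members, C5-S1 forms and C5-O4 breaks; O4-C3 rises to a double bond, and C3-S1 drops to a single bond. The one group that is changed is the ring substituent. In the phenoxy member it is a phenoxy group, a second benzene ring bound through an oxygen atom of its own, which is a separate atom from O4. In the trimethylsilyl member it is a trimethylsilyl group, bound to the ring through silicon, with three methyl groups on that silicon. In each member, and on each side of the reaction, the group stands on the ring carbon next to C5. C5 is thus the reacting atom adjoining the carbon that bears the group, and O4 on the left-hand side and S1 on the right-hand side stand one bond beyond C5.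

Right-hand side less left-hand side, taken between the reactant and the product, each at its lowest located minimum: that is either member's reaction energy; the reaction energies compared are electronic ones, from the single level B3LYP-D3(BJ)/def2-SVP; reactants and products keep their gas-phase structures, and the solvent model is applied to these in a single-point calculation; which member has the lower, that is the more negative, reaction energy is said only for differences above 1.0 kcal/mol.

The reaction energies in the gas phase are -11.9 kcal/mol (the phenoxy member) and -9.3 kcal/mol (the trimethylsilyl member); the two differ by 2.6 kcal/mol, with the phenoxy member the lower.

The phenoxy member has a reaction energy of -12.2 kcal/mol in a conductor-like polarizable continuum model of toluene, the trimethylsilyl member one of -9.6 kcal/mol: the phenoxy member is lower in reaction energy by 2.6 kcal/mol.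

Subtracting the phenoxy member's reaction energy from the trimethylsilyl member's gives the energy of a formal exchange: the trimethylsilyl member's reaction forwards, the phenoxy member's backwards.

The step from the gas phase to the conductor-like model of toluene changes the reaction energy of the phenoxy member by -0.3 kcal/mol and that of the trimethylsilyl member by -0.3 kcal/mol; the difference is +2.6 kcal/mol both times: unchanged to the tenth.

In this class, where 160 pairs of 145 reactions are counted, a pair's difference changes by a median of 0.1 kcal/mol, against 0.3 kcal/mol for a reaction energy alone, both as sizes; in eight pairs out of ten the change is 0.3 kcal/mol or less; ranking is possible in the gas phase for 60 pairs: in the conductor-like model of toluene the ranking comes out the same in 53, opposite in none, too close to call in 7; this pair is one of the pairs counted for the class.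

Looking ahead to the next pair of this class, carry the difference in the gas phase over unchanged; eight times out of ten the difference in the conductor-like model of toluene lies within 0.3 kcal/mol of that; in 53 of the 60 ranked pairs the lower member stays the same; single reaction energies are shifted at least twice as much, 0.3 kcal/mol against 0.1 kcal/mol in the median; agreement between the two settings is counted; the accuracy of the continuum model is a separate matter.

In this pair the difference is the same to the tenth at both settings, within the rule's 0.3 kcal/mol; the ranking is the same both times: the phenoxy member lies lower in the gas phase and in the conductor-like model of toluene.

How often such an estimate holds was counted on some computed cases of the class; for further cases it may hold less often.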